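The ring of reacting atoms at the saddle point has five members, and the step that builds it is drawn as `[CH:2]#[N+:4][NH-:6].CC(=O)N(C)C[C:1]#[CH:3]>>CC(=O)N(C)C[c:1]1[nH:6][n:4][cH:2][cH:3]1`. As drawn, from left to right, this step is a 1,3-dipolar cycloaddition of a nitrile imine to an alkyne.

What the drawing shows comes before any number. In `[CH:2]#[N+:4][NH-:6]`, C2 is triple-bonded to N4, and N4 carries N6, which bears a hydrogen and the negative charge. In `CC(=O)N(C)C[C:1]#[CH:3]`, the triple bond joins C1 and C3, and C1 carries the methylene group that links it to the amide nitrogen. Two bonds form, C2-C3 and N6-C1, and these close the ring of the product.

The saddle point and the minima on both sides were optimised at B3LYP-D3(BJ)/def2-SVP, and each other level below is a single point on those geometries. What has to be known? How high is the barrier at the geometry's own level, what does each other level give for this one saddle point, and how far does each number stand from the first?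

Energies are given in electronic energy at B3LYP-D3(BJ)/def2-SVP in the gas phase and a barrier is counted from the separated molecules, unless something else is named. The starting figure is a 4.7 kcal/mol barrier at B3LYP-D3(BJ)/def2-SVP in the gas phase, in electronic energy, above the separated molecules.

A sceptic next asks about the dispersion term: what stands at the level that leaves it out? The calculation finds a 9.4 kcal/mol barrier at B3LYP/def2-SVP//B3LYP-D3(BJ)/def2-SVP in the gas phase, in electronic energy, above the separated molecules. With the dispersion term kept and the basis set changed, this saddle point carries a 6.7 kcal/mol barrier at B3LYP-D3(BJ)/def2-TZVP//B3LYP-D3(BJ)/def2-SVP in the gas phase, in electronic energy, above the separated molecules. A different functional on that same basis set gives an 8.9 kcal/mol barrier at M06-2X/def2-TZVP//B3LYP-D3(BJ)/def2-SVP in the gas phase, in electronic energy, above the separated molecules. A third functional, on a basis set of another family, gives a 7.9 kcal/mol barrier at ωB97X-D/6-311+G(d,p)//B3LYP-D3(BJ)/def2-SVP in the gas phase, in electronic energy, above the separated molecules. That third functional on the basis set of the two levels before it gives a 9.4 kcal/mol barrier at ωB97X-D/def2-TZVP//B3LYP-D3(BJ)/def2-SVP in the gas phase, in electronic energy, above the separated molecules.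

What of the two ends of the path? The geometry's own level assigns the step a reaction energy of -116.3 kcal/mol at B3LYP-D3(BJ)/def2-SVP in the gas phase, in electronic energy, between the separate, relaxed molecules of the two sides. Leaving out the dispersion term, the result is a reaction energy of -110.6 kcal/mol at B3LYP/def2-SVP//B3LYP-D3(BJ)/def2-SVP in the gas phase, in electronic energy, between the separate, relaxed molecules of the two sides. The remaining levels, in the same order, give a reaction energy of -107.5 kcal/mol at B3LYP-D3(BJ)/def2-TZVP//B3LYP-D3(BJ)/def2-SVP in the gas phase, in electronic energy, between the separate, relaxed molecules of the two sides and a reaction energy of -113.5 kcal/mol at M06-2X/def2-TZVP//B3LYP-D3(BJ)/def2-SVP in the gas phase, in electronic energy, between the separate, relaxed molecules of the two sides. The last two entries are a reaction energy of -117.5 kcal/mol at ωB97X-D/6-311+G(d,p)//B3LYP-D3(BJ)/def2-SVP in the gas phase, in electronic energy, between the separate, relaxed molecules of the two sides and a reaction energy of -115.9 kcal/mol at ωB97X-D/def2-TZVP//B3LYP-D3(BJ)/def2-SVP in the gas phase, in electronic energy, between the separate, relaxed molecules of the two sides.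

Now the barriers again, each measured against the starting figure. What does the dispersion term contribute? At B3LYP-D3(BJ)/def2-SVP, in electronic energy, the D3(BJ) dispersion term lowers the barrier, counted from the separated molecules, by 4.7 kcal/mol. And the change of basis set with the dispersion term kept? From B3LYP-D3(BJ)/def2-SVP to B3LYP-D3(BJ)/def2-TZVP//B3LYP-D3(BJ)/def2-SVP the barrier, counted from the separated molecules, rises by 2.0 kcal/mol; both barriers are in electronic energy in the gas phase. What separates the second functional from the starting figure? From B3LYP-D3(BJ)/def2-SVP to M06-2X/def2-TZVP//B3LYP-D3(BJ)/def2-SVP the barrier, counted from the separated molecules, rises by 4.2 kcal/mol; both barriers are in electronic energy in the gas phase. The third functional has two basis sets to account for, and the one of the other family comes up now. From B3LYP-D3(BJ)/def2-SVP to ωB97X-D/6-311+G(d,p)//B3LYP-D3(BJ)/def2-SVP the barrier, counted from the separated molecules, rises by 3.2 kcal/mol; both barriers are in electronic energy in the gas phase. One distance remains to ask about. From B3LYP-D3(BJ)/def2-SVP to ωB97X-D/def2-TZVP//B3LYP-D3(BJ)/def2-SVP the barrier, counted from the separated molecules, rises by 4.7 kcal/mol; both barriers are in electronic energy in the gas phase.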